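On seeing `C/N=C(C)\C(O)=C\N` and `CC1=C(O)C(N)N1C`, the forecaster thought of a thermal electrocyclic ring closure of a four-atom conjugated chain. It reasoned that the chain would fold until its two ends could bond, and that the remaining double bond would move to the middle of the chain.

What do the drawn structures say? With labels the step is `C/[N:6]=[C:2](C)\[C:9](O)=[CH:1]\N>>C[N:6]1[C:2](C)=[C:9](O)[CH:1]1N`. The chain runs N6, C2, C9, C1. The new bond C1-N6 forms and closes a four-membered ring. C9-C1 drops to a single bond, C9-C2 rises to a double bond, and C2-N6 drops to a single bond. C1 carries the amino group, C9 the hydroxyl group, and C2 and N6 a methyl group each.

How high would the barrier be? The forecaster reasoned that making so small a ring should cost much and that the conjugation of the open chain would be lost. It also reasoned that the amino group on C1 should push electrons toward the imine end, and that this would weaken the double bond to be given up. Weighing the two, the forecaster expected the push to take something off the intrinsic cost.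

Where would the saddle point lie? The forecaster judged that the ring should lie above the open chain in energy. From that it expected a transition state on the product side, with the bond between the chain ends already rather short.

Now the computed path. The path runs in one stage. The reacting atoms form a ring of four atoms at the transition state.

How close are the two ends there? The optimised saddle point has a C1-N6 distance of 2.18 Å at the transition state, against a C1-N6 distance of 1.54 Å at the product end of the path. On this distance, the blind forecast of 2.05 Å for C1-N6 at the transition state was 0.13 Å too short, which counts as a hit.

What does the climb cost? A convention comes in at this point: unless something else is named, an energy here is an electronic energy at ωB97M-V/def2-TZVP on geometries from B3LYP-D3(BJ)/def2-SVP in the gas phase, and a barrier is counted from the minimum at the reactant end of the path. Two other functionals on the same geometries give a 42.7 kcal/mol barrier in electronic energy above the minimum at the reactant end of the path at B3LYP-D3(BJ)/def2-SVP in the gas phase and a 45.9 kcal/mol barrier in electronic energy above the minimum at the reactant end of the path at M06-2X/def2-TZVP//B3LYP-D3(BJ)/def2-SVP in the gas phase. The calculation finds a 44.9 kcal/mol barrier in electronic energy above the minimum at the reactant end of the path at ωB97M-V/def2-TZVP//B3LYP-D3(BJ)/def2-SVP in the gas phase. The blind forecast of 34.0 kcal/mol for the barrier in electronic energy above the minimum at the reactant end of the path at ωB97M-V/def2-TZVP//B3LYP-D3(BJ)/def2-SVP in the gas phase was 10.9 kcal/mol too low. The ring itself comes with a 15.7 kcal/mol reaction energy in electronic energy between the minima at the two ends of the path at ωB97M-V/def2-TZVP//B3LYP-D3(BJ)/def2-SVP in the gas phase.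

How far have the bonds come at the top? For what follows, the bond orders are of Wiberg's kind, in the IAO basis and the charges are IAO charges, at B3LYP-D3(BJ)/def2-SVP. The saddle point shows C1-N6 with a bond order of 0.43 at the transition state, and C1-N6 stands at 45% of its change in bond order. Along the old chain stand C9-C1 with a bond order of 1.18, C9-C2 with a bond order of 1.52 and C2-N6 with a bond order of 1.26. As to the place of the transition state along the path, the blind forecast that the transition state would be late does not hold: the saddle point is central.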